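`CCOC(=O)C1=C(C)N/C(=C/c2cc(C)n(-c3ccc([CH2:2][N:5]4[CH2:1][CH2:7][CH2:3][CH2:6][CH2:4]4)cc3)c2C)C1=O`

Beside the moving part sits a methylene, C2, bonded to N5 and to a benzene ring. At the para position of that benzene ring hangs the nitrogen of a pyrrole with two methyl groups, and a methine bridge runs on to a five-membered ring with a ketone, a methyl and an ethyl ester. Here is the whole molecule: `CCOC(=O)C1=C(C)N/C(=C/c2cc(C)n(-c3ccc([CH2:2][N:5]4[CH2:1][CH2:7][CH2:3][CH2:6][CH2:4]4)cc3)c2C)C1=O`. All of that rides on N5 through C2, while N5, C1, C7, C3, C6 and C4 close the saturated six-membered ring. The step is a piperidine ring leaving its chair. The drawing leaves several questions open. Where does C2 stand on N5 at the start, and what shape does the ring reach? C2 on N5 is axial in the starting chair. The ring starts as a chair and ends as a twist-boat. Does the geometry at N5 change along the way, and how deep is the pucker? The angle sum at N5 goes from about 335° in the chair to 335° at the saddle point and to about 340° in the twist-boat. At the saddle point the total pucker of the ring comes to 0.55 Å; it is 0.55 Å in the chair and 0.74 Å in the twist-boat. What does the turn cost? All of this is for the gas phase, in electronic energy, with barriers taken from the minimum where the turn starts. Behind the numbers is a neural network potential, OrbMol v2, built to match ωB97M-V/def2-TZVPD; only one starting conformer was followed. The ring makes a climb of 9.8 kcal/mol to the saddle point, and the twist-boat has 3.9 kcal/mol for the reverse step. The step ends 5.9 kcal/mol above where it began. The step stops short of the other chair, which was not computed.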